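`C[C:2](C)=[O+:3][O-:5].CCOC(=O)C[SH:9]`

Which of C2-S9, O5-H9 and S9-H9 have to be made, and which broken, in `C[C:2](C)=[O+:3][O-:5].CCOC(=O)C[SH:9]>>CCOC(=O)C[S:9][C:2](C)(C)[O:3][OH:5]`? The step drawn here, read from left to right, is an addition of the S-H bond of a single thiol molecule across a carbonyl oxide, computed in the gas phase.

C2-S9 and O5-H9 are the new bonds on the product side, and S9-H9 is gone. H9 passes from S9 to O5. C2-O3 drops to a single bond.

What are the two molecules on the left? One is acetone oxide, `C[C:2](C)=[O+:3][O-:5]`. Its C2 carries two methyl groups and is double-bonded to O3. O3 bears a formal positive charge and is bonded to O5, which bears a formal negative charge. The other is the thiol `CCOC(=O)C[SH:9]`, ethyl mercaptoacetate. Its S9 carries H9 and a methylene group, and that methylene group is attached to the carbonyl carbon of an ethyl ester.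

What stands on the right? A single neutral molecule, `CCOC(=O)C[S:9][C:2](C)(C)[O:3][OH:5]`, which is both a sulfide and a hydroperoxide. C2 has four single bonds, to its two methyl groups, S9 and O3. S9 links C2 to the methylene group of the ester. O5 is bonded to O3 and the former H9, and neither oxygen bears a formal charge.

A reaction energy is the difference between the separate, relaxed molecules of the two sides; both levels are run on one set of geometries, from B3LYP-D3(BJ)/def2-SVP; the comparison is of electronic energies in the gas phase. This step's reaction energy reads -48.0 kcal/mol at B3LYP-D3(BJ)/def2-SVP and -40.3 kcal/mol at B3LYP-D3(BJ)/def2-TZVP: a shift of +7.7 kcal/mol. For this class (92 counted steps), the same change of level shifts the reaction energy by +6.0 kcal/mol in the median, by +5.2 kcal/mol to +7.4 kcal/mol in eight of ten; this step is among those counted and lies over that span. As to a further step of the class, add 6.0 kcal/mol to its reaction energy at B3LYP-D3(BJ)/def2-SVP to estimate the one at B3LYP-D3(BJ)/def2-TZVP, with a margin of 1.4 kcal/mol, as far as that span reaches from the median; the margin tells how well the one level can stand in for the other in this class, not how accurate either is. Applied to this step, the rule turns -48.0 kcal/mol into -42.0 kcal/mol (plus 6.0 kcal/mol), where B3LYP-D3(BJ)/def2-TZVP gives -40.3 kcal/mol, 1.7 kcal/mol away, outside the margin; if the 6.0 kcal/mol is left out, the gap comes to 7.7 kcal/mol.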